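`O=c1o[cH:2][cH:8][cH:9][cH:1]1.COB(OC)/[CH:7]=[CH:6]/C>>COB(OC)[C@@H:7]1[C@H:1]2C(=O)O[C@H:2]([CH:8]=[CH:9]2)[C@H:6]1C`

`O=c1o[cH:2][cH:8][cH:9][cH:1]1.CC(C)/[CH:7]=[CH:6]/C>>CC(C)[C@@H:7]1[C@H:1]2C(=O)O[C@H:2]([CH:8]=[CH:9]2)[C@H:6]1C`

The two reactions shown share their class: either one, taken from left to right as drawn, is a Diels-Alder reaction of a 2-pyrone with an alkene.

The same pyrone stands on the left-hand side of both reactions: a six-membered ring of five carbons and one oxygen. Its carbonyl carbon is bonded to C1 and its ring oxygen to C2. The other partner in each reaction is an alkene with the double bond C7-C6 and a methyl group on C6. The right-hand side of each reaction holds one molecule, built from all the atoms of the two partners. That molecule has two bonds that the left-hand side lacks: C1-C7 forms, and C2-C6 forms. As drawn, no atoms part company, and what is gone are three double bonds: C7-C6 drops to a single bond, C1-C9 drops to a single bond, and C8-C2 drops to a single bond, while C9-C8 rises to a double bond. C1 and C2 are now linked by three paths: through the carbonyl carbon and the ring oxygen, through C9 and C8, and through C7 and C6.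

One group differs between the two reactions. The dimethoxyboryl member carries a dimethoxyboryl group, attached through boron; the isopropyl member carries an isopropyl group, attached through its central carbon. On the left-hand side this group sits on the alkene carbon C7, an atom whose bonds change. On the right-hand side it sits on the same atom, which is now bonded to C1 and C6.

Both reaction energies are defined alike: the difference between the separate, relaxed molecules of the two sides, with the left-hand side subtracted; the four reaction energies are electronic energies, computed for the gas phase; two reaction energies within 1.0 kcal/mol of each other are too close to call; otherwise the more negative one is named as the lower; the structures of reactants and products were optimised once, at B3LYP-D3(BJ)/def2-SVP, and both levels use them.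

For the reaction energy at B3LYP/def2-SVP the calculation returns -11.9 kcal/mol for the dimethoxyboryl member and -13.5 kcal/mol for the isopropyl member; the isopropyl member's reaction energy is the lower of the two, by 1.6 kcal/mol.

The dimethoxyboryl member has a reaction energy of -22.8 kcal/mol at B3LYP-D3(BJ)/def2-SVP, the isopropyl member one of -25.2 kcal/mol, so that the isopropyl member lies 2.4 kcal/mol lower.

On paper, the isopropyl member's reaction forwards and the dimethoxyboryl member's backwards add up to an exchange, whose energy is the isopropyl member's reaction energy less the dimethoxyboryl member's.

The dimethoxyboryl member's reaction energy shifts by -10.9 kcal/mol between B3LYP/def2-SVP and B3LYP-D3(BJ)/def2-SVP; the isopropyl member's shifts by -11.7 kcal/mol; that takes the difference from -1.6 kcal/mol to -2.4 kcal/mol: a change of 0.8 kcal/mol.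

The count for this class covers 178 pairs built from 125 reactions: the median sizes are 9.7 kcal/mol for the shift of a reaction energy and 0.7 kcal/mol for the change of a difference; in eight pairs out of ten the change stays at 1.2 kcal/mol or less; a lower member is named at B3LYP/def2-SVP in 131 pairs; at B3LYP-D3(BJ)/def2-SVP that member stays lower in 112, gives way in none, and the call is too close in 19; this pair is part of that count.

If the pair is a new one of this class, the difference at B3LYP-D3(BJ)/def2-SVP can be put equal to the one at B3LYP/def2-SVP, a rule that is off by 1.2 kcal/mol or less eight times out of ten; the ranking is kept in 112 of 131 ranked pairs; one reaction energy alone shifts by 9.7 kcal/mol in the median, at least double the 0.7 kcal/mol of a difference; the accuracy of either level is not what these counts test.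

The rule, applied to this pair, misses by 0.8 kcal/mol, within the 1.2 kcal/mol allowed; the ranking is the same both times: the isopropyl member lies lower at B3LYP/def2-SVP and at B3LYP-D3(BJ)/def2-SVP.

How often such an estimate holds was counted on some computed cases of the class; for further cases it may hold less often.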